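`C/[CH:3]=[NH+:1]\[C-:7](N)O.C[CH2:9]C`

The bonds to be made and broken, C7-C9, C3-H9 and C9-H9, are read from the labelled reaction `C/[CH:3]=[NH+:1]\[C-:7](N)O.C[CH2:9]C>>C[CH2:3][NH:1][C:7](N)(O)[CH:9](C)C`. In this step a carbon-carbon bond forms, a carbon-hydrogen bond forms, a carbon-hydrogen bond breaks and a carbon-nitrogen double bond becomes a single bond; the steps of its class, steps that start from two molecules, taken from a public data set and computed anew, all share this pattern of bonds between the same elements. In the steps of one class the same bonds change and the same ones share an atom; the members have at most 10 non-hydrogen atoms. One reactant is a neutral open chain that carries two formal charges. Its atom C3 bears a methyl group and one hydrogen and is joined by a double bond to N1. N1 bears one hydrogen and the formal positive charge, and a single bond links it to C7. C7 bears the formal negative charge, an amino group and a hydroxyl group, and it has no hydrogen. The other reactant is propane, `C[CH2:9]C`. Its central carbon, C9, bears two methyl groups and two hydrogens, and one of those hydrogens is H9. In this step C9-H9 breaks and H9 passes to C3, where C3-H9 forms. C7-C9 forms between the carbon with the negative charge and the central carbon of propane. The product, `C[CH2:3][NH:1][C:7](N)(O)[CH:9](C)C`, carries no formal charge. In it C7 bears N1, the amino group, the hydroxyl group and C9, and C9 bears one hydrogen. C3 now bears two hydrogens, and N1 is joined by single bonds to C3 and C7. Electronic energies in the gas phase, barriers from the separated molecules; both levels on geometries from B3LYP-D3(BJ)/def2-SVP. +3.3 kcal/mol: by so much this step's barrier moves from B3LYP-D3(BJ)/def2-SVP, 22.3 kcal/mol, to ωB97M-V/def2-TZVP, 25.6 kcal/mol. Its class, 78 steps computed alike, has a median of +3.1 kcal/mol for that change, with eight of ten from +1.0 kcal/mol to +6.3 kcal/mol: this step lies inside that span. The class moves by +3.1 kcal/mol in the median, by less than its allowance; on a single step the median may help or not; for a next step of this class computed alike, add the class's median to its barrier at B3LYP-D3(BJ)/def2-SVP and allow 3.2 kcal/mol either way for the barrier at ωB97M-V/def2-TZVP: eight of ten or more of the counted steps lay inside. Taken as it is, this step's barrier at B3LYP-D3(BJ)/def2-SVP misses the one at ωB97M-V/def2-TZVP by 3.3 kcal/mol; once the median is added the distance is 0.2 kcal/mol (the sum: 25.4 kcal/mol): within the allowance. The 78 steps counted include this step.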